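I start with what is drawn: `O=[N+]([O-])c1cccc([N:2]=[N+:1]=[N-:8])c1.O=C1OC[CH:6]=[CH:9]1>>O=C1OC[C@@H:6]2[N:8]=[N:1][N:2](c3cccc([N+](=O)[O-])c3)[C@H:9]12`. N2 carries the aromatic ring, and that ring bears a nitro group in the meta position. N8 is the terminal azide nitrogen, and it has no substituent. C9 sits next to the lactone carbonyl. C6 sits next to the ring methylene, which is bonded to the ring oxygen. Two bonds must form: N2-C9 and N8-C6. I commit to that.

The step drawn here, read from left to right, is a 1,3-dipolar cycloaddition of an azide to an alkene.

Now, how hard should this be? The forecaster mistook N8 for the nucleophilic end of the azide, which is really the substituted nitrogen N2, and reasoned that C6 was the electron-poor carbon. Working from that mistake, the forecaster thought the nitro group would blunt N8. It thought the lactone carbonyl would lower the accepting orbital of the alkene. It judged the pair moderately matched. It expected a cost for bending the linear azide.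

And the energy of the whole step? The forecaster reasoned that the alkene pi bond and part of the azide pi system would become two sigma bonds. It expected a strongly exothermic step. It thought the fused ring would give some of that energy back.

I need a convention before I quote anything. For what comes, unless the sentence names something else, read every energy as electronic energy at ωB97M-V/def2-TZVP on geometries from B3LYP-D3(BJ)/def2-SVP in the gas phase and every barrier as measured from the separated molecules.

The calculation gives a 19.5 kcal/mol barrier at ωB97M-V/def2-TZVP//B3LYP-D3(BJ)/def2-SVP in the gas phase, in electronic energy, above the separated molecules. The blind forecast of 19.0 kcal/mol for the barrier in electronic energy above the separated molecules at ωB97M-V/def2-TZVP//B3LYP-D3(BJ)/def2-SVP in the gas phase proved 0.5 kcal/mol too low, which counts as a hit.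

Now I change the kind of energy, one term at a time. First I get a 20.6 kcal/mol barrier at ωB97M-V/def2-TZVP//B3LYP-D3(BJ)/def2-SVP in the gas phase, in electronic energy with zero-point energy, above the separated molecules. Then comes a 20.2 kcal/mol barrier at ωB97M-V/def2-TZVP//B3LYP-D3(BJ)/def2-SVP in the gas phase, in enthalpy, above the separated molecules. The next entry is a 33.5 kcal/mol barrier at ωB97M-V/def2-TZVP//B3LYP-D3(BJ)/def2-SVP in the gas phase, in free energy (harmonic, 1 atm), above the separated molecules. With the low modes treated differently, I have a 34.5 kcal/mol barrier at ωB97M-V/def2-TZVP//B3LYP-D3(BJ)/def2-SVP in the gas phase, in free energy (low modes after Grimme, 1 atm), above the separated molecules.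

One more choice remains. A standard state is the reference concentration or pressure to which the free energy of dissolved species is referred. Changing that reference, I read a 31.6 kcal/mol barrier at ωB97M-V/def2-TZVP//B3LYP-D3(BJ)/def2-SVP in the gas phase, in free energy (harmonic, 1 M), above the separated molecules. The same change on the other treatment leaves me with a 32.6 kcal/mol barrier at ωB97M-V/def2-TZVP//B3LYP-D3(BJ)/def2-SVP in the gas phase, in free energy (low modes after Grimme, 1 M), above the separated molecules.

Where do I count from? Until now, I have used the separated molecules. The complex of the two partners is the other zero. From there I get a 28.2 kcal/mol barrier at ωB97M-V/def2-TZVP//B3LYP-D3(BJ)/def2-SVP in the gas phase, in electronic energy, above the complex of the two partners. Counted from the complex of the two partners the barrier in electronic energy at B3LYP-D3(BJ)/def2-SVP in the gas phase is 11.1 kcal/mol higher than counted from the separated molecules. The depth of the complex is no sharp number here: in a double-zeta basis close partners borrow each other's basis functions, and that lowers both the complex and the transition state by a few kcal/mol against the separated molecules.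

Last, where does the step lead? The path ends with a -16.9 kcal/mol reaction energy at ωB97M-V/def2-TZVP//B3LYP-D3(BJ)/def2-SVP in the gas phase, in electronic energy, between the minima at the two ends of the path. I also note a -13.1 kcal/mol reaction energy at B3LYP-D3(BJ)/def2-SVP in the gas phase, in electronic energy, between the minima at the two ends of the path. The two sides come to a -25.5 kcal/mol reaction energy at ωB97M-V/def2-TZVP//B3LYP-D3(BJ)/def2-SVP in the gas phase, in electronic energy, between the separate, relaxed molecules of the two sides. On the reaction energy, the blind forecast of -28.0 kcal/mol for the reaction energy in electronic energy between the separate, relaxed molecules of the two sides at ωB97M-V/def2-TZVP//B3LYP-D3(BJ)/def2-SVP in the gas phase proved 2.5 kcal/mol too low.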